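Look at `[CH2:1]=[CH:9][CH2:2][O:3][CH:8]=[S:6]>>[CH2:1]([CH:9]=[CH2:2])[S:6][CH:8]=[O:3]` and start with the bonds that have to be made and broken: S6-C1 forms and O3-C2 breaks. What are the two molecules at the ends of this arrow? Read the left-hand one along its chain. C1 is a methylene end, joined by a double bond to C9. C9 is joined by a single bond to C2, a second methylene. C2 is bonded to the oxygen O3, O3 is bonded to C8, and C8 carries a double bond to the sulfur S6. Now read the right-hand one. The sulfur S6 holds the three-carbon chain through C1, the chain's double bond lies between C9 and C2, and C8 carries a double bond to O3.

The step drawn here, read from left to right, is a concerted [3,3] rearrangement of an O-allylic thiono compound to the S-allylic thiolo compound.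

What happens to the atoms around the two bonds you began with? Take the unit of O3, C8 and S6 for a start. C8 stays bonded to both heteroatoms on both sides of the arrow, and what changes is the kind of bond: C8-O3 rises to a double bond and S6-C8 drops to a single bond. Now take the chain. C2-C9 rises to a double bond and C9-C1 drops to a single bond. Follow the three carbons as a unit, then: on the left they hang on oxygen through C2, on the right they hang on sulfur through C1, so the point of attachment has moved from one end of the chain to the other. The two ends are both methylene groups as drawn, and only the labels tell you which is which.

What does this step carry at its reacting atoms? C1 bears two hydrogens, C2 bears two hydrogens, C9 bears one hydrogen, and C8 bears one hydrogen. That is the whole list: the drawing has no alkyl group, no aryl group and no charge on any of these atoms. And the shape? At the saddle point the reacting atoms S6, C1, C9, C2, O3 and C8 form a ring of six atoms, in the chair form.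

How far a bond has come means the share that it has made of its change in Wiberg bond order between the path's two ends; energies are electronic, at B3LYP-D3(BJ)/def2-SVP, in the gas phase, counted from the minimum at the reactant end of the path. This step's barrier is 30.7 kcal/mol and its reaction energy -11.2 kcal/mol. The saddle point has S6-C1 at 2.62 Å (bond order 0.28) and O3-C2 at 1.91 Å (bond order 0.42). At the saddle point the two forming and breaking bonds have come 40% of their way on the mean; its class, 205 steps computed alike, has a median of 42%, with eight of ten from 40% to 44%: this step lies at the lower edge of that span, within a point of its end. Halved at the median of their reaction energies, -11.7 kcal/mol, these steps show a median of 41% at the saddle points of the more downhill half and of 43% in the other half: 2 points apart, the more downhill half the less far along, but step by step the tie is weak (a correlation of +0.47 between reaction energy and progress; under +0.50): in this class the two halves do not part clearly; this step is of the less downhill half. Beside two other classes computed alike, from the most downhill on, each with its median reaction energy and the median of how far the bonds have come at its saddle points: 695 steps of the kind a 1,3-dipolar cycloaddition of a sulfine (a thiocarbonyl oxide) to an alkyne: -56.6 kcal/mol, 30%; this step's own class, 205 steps: -11.7 kcal/mol, 42%; 113 steps of the kind a loss of dihydrogen from a cyclohexa-1,4-diene to an arene: -2.4 kcal/mol, 48%. Of every 100 steps of this step's class 0 have the bond in S6-C1's place further along at the saddle point, 77 the one in O3-C2's place, and in 23 the two are level or no call can be made; in this step O3-C2 is the further along. In this step's class the bonds have come within 2 points of the class's median in eight of ten or more of the steps: so much to allow for on a next step of the class. At the more reliable ωB97M-V/def2-TZVP the median reaction energy for the 1,3-dipolar cycloaddition of a sulfine to an alkyne would be about -49 kcal/mol in place of -56.6 kcal/mol.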